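Bonds first, straight off the drawing `C[C:1]#[N+:3][S-:8].C[C:2](C)=[CH:6]C=O>>C[C:1]1=[N:3][S:8][C@H:6](C=O)[C:2]1(C)C`: C1-C2 and S8-C6 have to be made, and none has to be broken outright. The step drawn here, read from left to right, is a 1,3-dipolar cycloaddition of a nitrile sulfide to an alkene. The nitrile sulfide `C[C:1]#[N+:3][S-:8]` has C1 carrying a methyl group and triple-bonded to N3; N3 bears the positive formal charge and is bonded to S8, which bears the negative one. The alkene `C[C:2](C)=[CH:6]C=O` has its double bond between C2 and C6. C2 carries two methyl groups, and C6 carries one hydrogen and an aldehyde group. The sulfur end of the nitrile sulfide takes the aldehyde-bearing carbon, and its carbon end takes the carbon with the two methyl groups. In the product `C[C:1]1=[N:3][S:8][C@H:6](C=O)[C:2]1(C)C`, C1-N3 is drawn double, where the reactant has it triple, and C2-C6 drops to a single bond. The formal charges are gone. The five-membered ring runs through C1, N3, S8, C6 and C2, and C6 is now a stereocentre, drawn as one enantiomer. The geometries are those optimised in the gas phase, and a solvent model enters by single-point energies on them; one level serves throughout, B3LYP-D3(BJ)/def2-SVP, and the energies are electronic; each barrier stands above the separated molecules. From the gas phase to a conductor-like polarizable continuum model of toluene this step's barrier goes from 5.8 kcal/mol to 7.7 kcal/mol: a change of +1.9 kcal/mol. With 570 steps of this class counted, the median shift of the barrier is +1.4 kcal/mol; eight of ten lie between +0.9 kcal/mol and +2.3 kcal/mol; this step is one of the counted; it lies within that span. As for a further step of this class, add 1.4 kcal/mol to the value in the gas phase, and the result estimates that step's barrier in the conductor-like model of toluene; the margin on that is 0.9 kcal/mol, the span's greatest distance from the median; the margin takes up the spread of the shift: how near a continuum model comes to a real solvent is another matter; with 0.9 kcal/mol of margin on 1.4 kcal/mol, eight cases of ten share the sign of the shift, while its size runs from +0.9 kcal/mol to +2.3 kcal/mol. On the present step 5.8 kcal/mol plus 1.4 kcal/mol comes out at 7.2 kcal/mol, beside 7.7 kcal/mol computed in the conductor-like model of toluene, and that leaves 0.5 kcal/mol, inside the margin; the barrier in the gas phase, left as it is, lies 1.9 kcal/mol from the value computed in the conductor-like model of toluene.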